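`CO[C:3]1=[C:2](C2CC2)[C@@H:7]2CC[C@H:5]1[C:6]2=[O:1]`

A methoxy group sits on C3 and a cyclopropyl group on C2, the two carbons of the drawn double bond, and these carbons stand next to C5 and C7 in `CO[C:3]1=[C:2](C2CC2)[C@@H:7]2CC[C@H:5]1[C:6]2=[O:1]>>CO[C:3]1=[CH:5]CC[CH:7]=[C:2]1C1CC1.[C-:6]#[O+:1]`. The step drawn here, read from left to right, is a cheletropic loss of carbon monoxide from a cyclic ketone to a diene.

What are the molecules on each side? The reactant `CO[C:3]1=[C:2](C2CC2)[C@@H:7]2CC[C@H:5]1[C:6]2=[O:1]` is a bicyclic ketone: its six-membered carbon ring runs through C3, C2, C7, two methylene carbons and C5, and the carbonyl carbon C6 bridges C7 and C5. The product side holds two molecules, the diene `COC1=CCCC=C1C1CC1`, a six-membered ring, and carbon monoxide `[C-:6]#[O+:1]`, made up of C6 and O1.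

Which bonds change? C7-C6 breaks, and C5-C6 breaks. No bond joins two atoms that were apart in the reactant. C7-C2 rises to a double bond, C3-C5 rises to a double bond, and C2-C3 drops to a single bond. C6-O1 is drawn double in the ketone and triple in carbon monoxide.

What sits at the reacting atoms on the product side? C5 and C7 are stereocentres in the ketone, each bearing one hydrogen. In the diene they are its two end carbons, each with that hydrogen, and C3 and C2 are its inner carbons, bearing the methoxy and cyclopropyl groups.

Electronic energies in the gas phase are used throughout; each reaction energy is taken between the separate, relaxed molecules of the two sides; the geometries come from B3LYP-D3(BJ)/def2-SVP and stay the same at both levels.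

This step's reaction energy is 9.3 kcal/mol at B3LYP-D3(BJ)/def2-SVP and 3.6 kcal/mol at B3LYP-D3(BJ)/def2-TZVP; that is a shift of -5.7 kcal/mol.

Over 454 counted steps of this class, the same change of level shifts the reaction energy by -6.3 kcal/mol in the median, by -6.9 kcal/mol to -5.6 kcal/mol in eight of ten; among those counted, this step lies inside that span.

For a further step of this class, take 6.3 kcal/mol off the value at B3LYP-D3(BJ)/def2-SVP, and the result estimates that step's reaction energy at B3LYP-D3(BJ)/def2-TZVP; 0.7 kcal/mol is the margin, as far as that span reaches from the median; that margin is on the change of level alone.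

Applied to this step, the rule turns 9.3 kcal/mol into 3.0 kcal/mol (less 6.3 kcal/mol), against 3.6 kcal/mol at B3LYP-D3(BJ)/def2-TZVP; the two values lie 0.6 kcal/mol apart, inside the margin.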